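`Br[c:3]1o[cH:1][cH:6][cH:4]1.CC(=O)/[CH:7]=[CH:8]/Cl`

Two carbon-carbon bonds have to be made in this step, and the drawn structures show no bond that is broken outright. C3-C8 forms between the bromine-bearing carbon of the furan `Br[c:3]1[cH:4][cH:6][cH:1]o1` and the chlorine-bearing carbon of the enone `CC(=O)/[CH:7]=[CH:8]/Cl`. C1-C7 forms between the unsubstituted carbon next to the ring oxygen and the alkene carbon that carries the acetyl group. Within the furan, C3-C4 drops to a single bond, C6-C1 drops to a single bond, and C4-C6 rises to a double bond. In the enone, C8-C7 drops to a single bond. The product `CC(=O)[C@H]1[C@@H]2C=C[C@@](Br)(O2)[C@@H]1Cl` is an oxygen-bridged bicycle in which bromine stands on a bridgehead carbon, next to the carbon that holds chlorine. With all labels in place the step is `Br[c:3]1o[cH:1][cH:6][cH:4]1.CC(=O)/[CH:7]=[CH:8]/Cl>>CC(=O)[C@H:7]1[C@H:1]2O[C@:3](Br)([CH:4]=[CH:6]2)[C@@H:8]1Cl`.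

At the saddle point the reacting atoms C1, C6, C4, C3, C8 and C7 form a ring of six atoms, and the arrangement located is the exo one, with the enone s-cis. The saddle point and the minima on both sides were optimised at B3LYP-D3(BJ)/def2-SVP in the gas phase; every other level discussed below is a single-point evaluation on those structures.

What this case can show is limited to one matter. How high is the barrier of this step at each of the levels applied to it, and how does each value stand against that of the geometry's own level? A convention comes before any value: unless something else is named, an energy here is an electronic energy at B3LYP-D3(BJ)/def2-SVP in the gas phase, and a barrier is counted from the separated molecules.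

For the climb from furan and enone to the saddle point, the optimisation yields a 16.4 kcal/mol barrier in electronic energy above the separated molecules at B3LYP-D3(BJ)/def2-SVP in the gas phase. With the other basis set under the same functional, the result is a 15.7 kcal/mol barrier in electronic energy above the separated molecules at B3LYP-D3(BJ)/6-31G(d)//B3LYP-D3(BJ)/def2-SVP in the gas phase. The next single point returns a 20.7 kcal/mol barrier in electronic energy above the separated molecules at M06-2X/def2-TZVP//B3LYP-D3(BJ)/def2-SVP in the gas phase. After it comes a 16.5 kcal/mol barrier in electronic energy above the separated molecules at PBE0-D3(BJ)/def2-TZVP//B3LYP-D3(BJ)/def2-SVP in the gas phase. The two remaining levels give a 19.7 kcal/mol barrier in electronic energy above the separated molecules at ωB97M-V/def2-TZVP//B3LYP-D3(BJ)/def2-SVP in the gas phase and a 19.7 kcal/mol barrier in electronic energy above the separated molecules at ωB97X-D/def2-SVP//B3LYP-D3(BJ)/def2-SVP in the gas phase.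

The energy of the step as a whole is a separate question. How do product and starting molecules compare at these levels? The geometry's own level finds a -11.0 kcal/mol reaction energy in electronic energy between the separate, relaxed molecules of the two sides at B3LYP-D3(BJ)/def2-SVP in the gas phase. The change of basis set leads to a -12.8 kcal/mol reaction energy in electronic energy between the separate, relaxed molecules of the two sides at B3LYP-D3(BJ)/6-31G(d)//B3LYP-D3(BJ)/def2-SVP in the gas phase. Then come a -11.3 kcal/mol reaction energy in electronic energy between the separate, relaxed molecules of the two sides at M06-2X/def2-TZVP//B3LYP-D3(BJ)/def2-SVP in the gas phase and a -15.4 kcal/mol reaction energy in electronic energy between the separate, relaxed molecules of the two sides at PBE0-D3(BJ)/def2-TZVP//B3LYP-D3(BJ)/def2-SVP in the gas phase. The last pair is a -15.9 kcal/mol reaction energy in electronic energy between the separate, relaxed molecules of the two sides at ωB97M-V/def2-TZVP//B3LYP-D3(BJ)/def2-SVP in the gas phase and a -15.7 kcal/mol reaction energy in electronic energy between the separate, relaxed molecules of the two sides at ωB97X-D/def2-SVP//B3LYP-D3(BJ)/def2-SVP in the gas phase.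

The shifts of the barrier are taken in the same order of levels. Set against B3LYP-D3(BJ)/def2-SVP, B3LYP-D3(BJ)/6-31G(d)//B3LYP-D3(BJ)/def2-SVP moves the barrier, counted from the separated molecules, by 0.8 kcal/mol, which counts as about the same, both in electronic energy in the gas phase. Set against B3LYP-D3(BJ)/def2-SVP, M06-2X/def2-TZVP//B3LYP-D3(BJ)/def2-SVP raises the barrier, counted from the separated molecules, by 4.3 kcal/mol, both in electronic energy in the gas phase. Set against B3LYP-D3(BJ)/def2-SVP, PBE0-D3(BJ)/def2-TZVP//B3LYP-D3(BJ)/def2-SVP moves the barrier, counted from the separated molecules, by 0.0 kcal/mol, which counts as about the same, both in electronic energy in the gas phase. Set against B3LYP-D3(BJ)/def2-SVP, ωB97M-V/def2-TZVP//B3LYP-D3(BJ)/def2-SVP raises the barrier, counted from the separated molecules, by 3.3 kcal/mol, both in electronic energy in the gas phase. Set against B3LYP-D3(BJ)/def2-SVP, ωB97X-D/def2-SVP//B3LYP-D3(BJ)/def2-SVP raises the barrier, counted from the separated molecules, by 3.2 kcal/mol, both in electronic energy in the gas phase.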